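Let us begin with what the forecaster could see, and what not. It had the drawn structures, the list of bonds that change, and the question. It had no number of the calculation. You can read the same things off the drawing. The reactant is `C=C=CC(=O)O`, a carboxylic acid group attached to an allene. The products are `O=C=O` and `C#CC`. With labels the step is `O=[C:3]([OH:4])[CH:8]=[C:2]=[CH2:1]>>O=[C:3]=[O:4].[CH3:1][C:2]#[CH:8]`.

Which bonds change? C1-H4 forms. O4-H4 breaks, and C3-C8 breaks as well. The reacting atoms H4, O4, C3, C8, C2 and C1 form a ring of six atoms at the transition state.

How did the forecaster reason from there? The forecaster pictured electrons shifting around that ring without charge separation. It reasoned that the barrier would depend on the partly made and partly broken bonds of the ring and not on polarity. The forecaster thought that the allene could turn into the alkyne at small cost in reorganisation, and that carbon dioxide should be a good fragment to release. It reasoned that release of energy might pull the transition state toward the reactant side, but it held that ring-shaped hydrogen transfers would be balanced. The hydrogen was expected to sit between its two partners in roughly equal measure, and the carbon-carbon bond was expected to be strongly stretched. The forecaster judged that a decarboxylation of an unsaturated acid would still need thermal energy, and it guessed its barrier on those grounds.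

Now the saddle point itself. What are the distances there? The calculation gives C1-H4 at 1.31 Å and O4-H4 at 1.39 Å and C3-C8 at 1.77 Å at the transition state. Before you look at how much bonding is left, a word on the measure: the bond orders are of Wiberg's kind, in the IAO basis and the charges are IAO charges, at B3LYP-D3(BJ)/def2-SVP on the data set's geometries. The calculation gives a bond order of 0.47 for C1-H4 at the transition state, a bond order of 0.33 for O4-H4 and a bond order of 0.59 for C3-C8. On how far each has come: C1-H4 stands at 50% of its change in bond order, and O4-H4 stands at 60% of its change in bond order. For the carbon-carbon bond, C3-C8 stands at 40% of its change in bond order. Across all three, on average the three forming and breaking bonds stand at 50% of their change in bond order. The calculation also gives a synchronicity of 0.90 at the transition state.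

How high is the saddle point? You need the convention before any energy: barriers are counted from the reactant as the data set optimised it on its own; unless something else is named they are given in electronic energy, in the gas phase, at B3LYP-D3/TZVP. The energies are the RGD1 data set's own, at B3LYP-D3/TZVP; the set assigned the saddle point to this reaction with a trained classifier and reports no path followed from it at a DFT level; bond orders and charges are ours, at B3LYP-D3(BJ)/def2-SVP on the data set's geometries. The calculation gives a barrier of 42.6 kcal/mol in electronic energy at B3LYP-D3/TZVP in the gas phase (above the reactant as the data set optimised it on its own). Between the two sides it gives a reaction energy of -3.9 kcal/mol in electronic energy at B3LYP-D3/TZVP in the gas phase (between the molecules of the two sides, each as the data set optimised it on its own). For the back reaction it gives a 46.4 kcal/mol reverse barrier in electronic energy at B3LYP-D3/TZVP in the gas phase (above the separate products, each as the data set optimised it on its own).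

That leaves the verdicts, item by item. On the height: the blind forecast of 34.0 kcal/mol for the barrier in electronic energy at B3LYP-D3/TZVP in the gas phase (above the reactant as the data set optimised it on its own) came out 8.6 kcal/mol too low. On the look of the saddle point: the blind forecast that the transition state would be central holds: the transition state is central. On the new bond to hydrogen: the blind forecast of 1.45 Å for C1-H4 at the transition state came out 0.14 Å too long, which counts as a hit. On the breaking carbon-carbon bond: the forecast of 2.10 Å for C3-C8 came out 0.33 Å too long.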